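Which groups flank the reacting atoms in `c1c(c2ccccc2n1C(=O)C)C(N(C[CH:2]=[CH2:6])c1[c:8]c(ccc1NCCCC)C(O)=O)=O>>c1c2c(ccc1)c(C(=O)N1C[C@H:2]([CH2:6])[c:8]3c(C(=O)O)ccc(c13)NCCCC)cn2C(C)=O`? C8 is the ring carbon that bears the unpaired electron. One of its ring neighbours carries the carboxylic acid group, and the other carries the amide nitrogen. That nitrogen also holds the allyl group, in which the inner carbon C2 is double-bonded to the terminal carbon C6. Its third substituent is a carbonyl group joined to an indole ring with an acetyl group on the ring nitrogen. A butylamino group sits on the next ring carbon.

Which bonds change? C2-C8 forms, and C6-C2 drops to a single bond. In the product as drawn, C6 carries the unpaired electron. The step is a closure of a five-membered ring by an aryl radical onto an allyl group.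

What should one expect from these structures? The forecaster reasoned that an aryl radical with its unpaired electron in an in-plane orbital was very reactive. It expected a strongly exothermic step with an early transition state and a long forming bond. The forecaster thought that a small barrier would be paid for mainly by bending the tether.

How long are the changing bonds at the saddle point? The reactant has C6-C2 at 1.32 Å at the start of the path. The saddle point shows C2-C8 of length 2.26 Å at the transition state and C6-C2 measuring 1.35 Å at the transition state. The guess of 2.30 Å for C2-C8 proved 0.04 Å too long.

What is the barrier? The zero is the path's first minimum, in gas-phase electronic energy. Both energies and geometries were taken from OrbMol v2 (a neural network potential). The closure comes with a barrier of 4.3 kcal/mol. Concerning this climb, the blind forecast of 6.0 kcal/mol for the barrier came out 1.7 kcal/mol too high. The barrier belongs to one starting conformer.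

Where does the step finish? The product has C2-C8 measuring 1.53 Å at the product end and C6-C2 measuring 1.48 Å in the path's last minimum. The calculation puts the step at a -28.0 kcal/mol reaction energy, from the first minimum to the last. The potential approximates ωB97M-V with def2-TZVPD.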